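`COC(=O)[C@@H:2]([O:4][CH:5]=[CH2:9])[C:6]#[C:8]C`

Let us start with what stands on the board. C2 carries the ester group and a hydrogen, and it is bonded to O4 and to the alkyne carbon C6. C8, the other end of that triple bond, carries a methyl group. O4 also bears the vinyl group, whose carbons are C5 and C9, with C9 as the methylene end. We write the step as drawn: `COC(=O)[C@@H:2]([O:4][CH:5]=[CH2:9])[C:6]#[C:8]C>>COC(=O)[CH:2]=[C:6]=[C:8](C)[CH2:9][CH:5]=[O:4]`.

As drawn, from left to right, this step is a propargyl Claisen-type [3,3]-sigmatropic rearrangement to an allene. In the computed transition state, the group on the carbon losing its bond to oxygen is pseudo-axial: seen along the breaking bond, it lies nearer than that carbon's hydrogen to the carbon beyond the oxygen; the pseudo-equatorial arrangement was not computed, so this barrier is that of the pseudo-axial arrangement alone and is not shown to be the reaction's lowest.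

Comparing the two sides, we see that C9-C8 forms and O4-C2 breaks. C5-O4 and C2-C6 each rise to a double bond, C9-C5 drops to a single bond, and C6-C8 drops from a triple to a double bond.

What would one expect from these structures alone? The forecaster reasoned that the shift would pass a single saddle point with no intermediate, so it expected one stage. It argued that the breaking of O4-C2 should run ahead of the forming of C9-C8, because a weak ether bond next to a carbonyl-stabilised carbon should part more easily than a new bond could be forced onto an alkyne carbon. The forecaster reasoned that the ether bond would have to stretch before C8 could bond to C9. It expected an extra price for a bond made to an alkyne carbon and for the developing allene. The ester on C2 and the methyl on C8 should give part of that price back. The forecaster expected a central transition state.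

Now we walk along the path. Unless something else is named, an energy here is an electronic energy at B3LYP-D3(BJ)/def2-SVP in the gas phase, and a barrier is counted from the minimum at the reactant end of the path. Bond orders are Wiberg bond orders in the IAO basis.

We keep our eyes on C9-C8 and O4-C2. At 3% of the stretch of the path in which the bonds change the electronic energy at B3LYP-D3(BJ)/def2-SVP in the gas phase is 11.6 kcal/mol above the minimum at the reactant end of the path, with C9-C8 at 2.81 Å (bond order 0.02), O4-C2 at 1.47 Å (0.87).

Do C9-C8 and O4-C2 change in one go? The blind forecast that the path would run in one stage holds: along the path the bonds change in one stage. Which of the two moves sooner? The forecast that O4-C2 would change before C9-C8 along the path holds: along the path O4-C2 changes before C9-C8. O4-C2 reaches half of its change at 39% of the stretch of the path in which the bonds change. C9-C8 reaches half of its change at 60% of that stretch.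

Where does the transition state lie? The transition state comes at 42% of that stretch. At the transition state, O4-C2 is further along than C9-C8. The blind forecast that the transition state would be central does not hold: judged by how far the bond changes have come at the transition state, 39% on average (under 40% early, over 60% late), the transition state is early; the per cent of the stretch says where it lies on the way, which is another measure.

How high is that saddle point? The calculation gives a 30.0 kcal/mol barrier in electronic energy above the minimum at the reactant end of the path at ωB97M-V/def2-TZVP//B3LYP-D3(BJ)/def2-SVP in the gas phase. The path itself has a 23.7 kcal/mol barrier in electronic energy above the minimum at the reactant end of the path at B3LYP-D3(BJ)/def2-SVP in the gas phase. The blind forecast of 30.0 kcal/mol for the barrier in electronic energy above the minimum at the reactant end of the path at B3LYP-D3(BJ)/def2-SVP in the gas phase lies 6.3 kcal/mol over the calculated value.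

Further on, we look once more at C9-C8 and O4-C2. At 76% of the stretch of the path in which the bonds change the electronic energy at B3LYP-D3(BJ)/def2-SVP in the gas phase is 7.4 kcal/mol above the minimum at the reactant end of the path, with C9-C8 at 1.92 Å (bond order 0.71), O4-C2 at 2.23 Å (0.10).

The point at 76% of that stretch is not the path's end: its energy stands 33.5 kcal/mol above the minimum at the product end of the path. The step has a -26.1 kcal/mol reaction energy in electronic energy between the minima at the two ends of the path at B3LYP-D3(BJ)/def2-SVP in the gas phase.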